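`C[C:9](=[O:6])[CH:1]=[C:8]=[O:7].C[Si](C)(C)[C:2]#[CH:10]>>C[Si](C)(C)[c:2]1[c:8](=[O:7])[cH:1][c:9](C)[o:6][cH:10]1`

`C[C:9](=[O:6])[CH:1]=[C:8]=[O:7].FC(F)(F)[C:2]#[CH:10]>>C[c:9]1[o:6][cH:10][c:2](C(F)(F)F)[c:8](=[O:7])[cH:1]1`

As drawn, from left to right, either reaction is a [4+2] cycloaddition of an alpha-oxoketene with an alkyne to a 4H-pyran-4-one.

Same in both: the alpha-oxoketene, a three-carbon chain with a methyl group on C9. C9 carries the carbonyl oxygen O6, C1 is the carbon with one hydrogen between the two ends, and C8 is the ketene carbon, double-bonded to C1 and to O7. Also the same: the alkyne's terminal carbon C10 with its hydrogen. Two bonds form, O6-C10 and C8-C2, and the drawing has none breaking. The rest is rewiring: C9-C1 rises to a double bond, O6-C9 drops to a single bond, C1-C8 drops to a single bond, and the alkyne bond C10-C2 ends up as a ring double bond. What differs is one group, on C2 of the alkyne: the trimethylsilyl member has it attached through silicon, the trifluoromethyl member through carbon. The changed group sits directly on a reacting atom: C2 is one end of the new C8-C2 bond. Each product has a six-membered ring with one oxygen in it. Going round: O6, C9 with its methyl, C1, C8 with its ketone oxygen O7, C2 with the changed group, C10, back to O6.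

Two barriers that lie 1.0 kcal/mol or less apart count as too close to call; all barriers here are electronic energies in the gas phase; a barrier means, for both members, the height above the separated molecules; both levels are asked on one set of geometries, optimised at B3LYP-D3(BJ)/def2-SVP.

At B3LYP-D3(BJ)/def2-SVP, the trimethylsilyl member has a barrier of 11.6 kcal/mol and the trifluoromethyl member one of 13.8 kcal/mol; the gap is 2.2 kcal/mol, and the lower barrier is the trimethylsilyl member's.

For the trimethylsilyl member the barrier at B3LYP-D3(BJ)/def2-TZVP is 15.8 kcal/mol, for the trifluoromethyl member it is 18.0 kcal/mol; the gap is 2.2 kcal/mol, and the lower barrier is the trimethylsilyl member's.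

The barriers move by +4.2 kcal/mol for the trimethylsilyl member and by +4.2 kcal/mol for the trifluoromethyl member between B3LYP-D3(BJ)/def2-SVP and B3LYP-D3(BJ)/def2-TZVP: taken as the trifluoromethyl member's barrier less the trimethylsilyl member's, the gap is +2.2 kcal/mol before the change and after, no move to the tenth.

Over 299 counted pairs, made of 216 reactions of this class, 3.6 kcal/mol is the median size of a barrier's move and 0.3 kcal/mol that of a gap's; eight of ten gaps move by 0.6 kcal/mol or less; of the 196 pairs whose gap is called at B3LYP-D3(BJ)/def2-SVP, the order is kept at B3LYP-D3(BJ)/def2-TZVP by 179, turned round by none and too close to call for 17; the count holds this pair too.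

Where a further pair of the class comes in, take the gap at B3LYP-D3(BJ)/def2-SVP as the estimate of the gap at B3LYP-D3(BJ)/def2-TZVP, usually to within 0.6 kcal/mol; the barriers themselves move at least twice as far: 3.6 kcal/mol in the median against 0.3 kcal/mol; the 0.6 kcal/mol comes from the spread of the gaps' moves and holds nothing of the error of either level.

Worked on this pair: a move of 0.0 kcal/mol, within the 0.6 kcal/mol that eight of ten keep; and the order stands: the lower barrier is the trimethylsilyl member's at B3LYP-D3(BJ)/def2-SVP and at B3LYP-D3(BJ)/def2-TZVP.

How often such an estimate holds was counted on some computed cases of the class; for further cases it may hold less often.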